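The forecaster in this case had the structures and the bonds that change, along with the level, the medium and the question; the results of the calculation stayed hidden from it. The step as drawn is `[CH3:7][OH:4].CC(C)OC[C:6](C)=[O:2]>>[CH2:7]=[O:4].CC(C)OC[C@H:6](C)[OH:2]`. As drawn, from left to right, this step is an uncatalysed transfer of two hydrogens from an alcohol to a carbonyl group. Partner A is `[CH3:7][OH:4]`, which bears H7, O4, C7 and H4, and partner B is `C[C:6](=[O:2])COC(C)C`, which bears O2 and C6. In partner A, C7 bears three hydrogens, H7 among them, and O4 bears H4. In partner B, C6 is the carbonyl carbon, double-bonded to O2, and it carries a methyl group and a methylene group that leads through an ether oxygen to an isopropyl group. As drawn, H7-C6 and H4-O2 form, H7-C7 and O4-H4 break, C7-O4 rises to a double bond and C6-O2 drops to a single bond.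

The forecaster reasoned that H7 would travel as a hydride and that H4 would travel as a proton. It thought that only weak contacts would organize the two partners. The forecaster expected partner A to give up H7 reluctantly since its carbonyl product would be poorly stabilized. The forecaster thought that the ether oxygen of partner B would make C6 somewhat more electrophilic. It expected the overall exchange to be mildly uphill, and it reasoned that this would push the saddle point toward the product side. H7-C7 should be appreciably stretched at that point, and O4-H4 should be lengthened well beyond its equilibrium value. From these steps the forecaster inferred a figure for the barrier and a length for each of the two breaking bonds. It concluded that the transition state would be central.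

The calculation now takes up these items in turn. Energies are given in electronic energy at ωB97M-V/def2-TZVP//B3LYP-D3(BJ)/def2-SVP in the gas phase, unless something else is named, and a barrier is counted from the separated molecules. The energy of the saddle point can be split between the two partners and their contact, and the 52.5 kcal/mol of electronic energy to distort partner A, the 17.0 kcal/mol of electronic energy to distort partner B and the electronic interaction energy of -47.5 kcal/mol between them add up to the barrier of 22.0 kcal/mol in electronic energy above the separated molecules at B3LYP-D3(BJ)/def2-SVP in the gas phase. The calculation arrives at a barrier of 31.2 kcal/mol in electronic energy above the separated molecules at ωB97M-V/def2-TZVP//B3LYP-D3(BJ)/def2-SVP in the gas phase. The blind forecast of 38.0 kcal/mol for the barrier in electronic energy above the separated molecules at ωB97M-V/def2-TZVP//B3LYP-D3(BJ)/def2-SVP in the gas phase lies 6.8 kcal/mol over the calculated value.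

The optimised saddle point has a single imaginary frequency of 1417i cm-1, and the path has a single stage. On the carbon side, the bond that H7 leaves runs from H7-C7 at 1.11 Å at the reactant end of the path to H7-C7 at 1.33 Å at the transition state. The forecast of 1.35 Å for H7-C7 is 0.02 Å longer than the calculated value and counts as a hit. On the oxygen side, the stretch runs from O4-H4 at 0.98 Å at the reactant end of the path to O4-H4 at 1.24 Å at the transition state. The forecast of 1.15 Å for O4-H4 is 0.09 Å shorter than the calculated value and counts as a hit. The two bonds that form have H7-C6 at 1.35 Å and H4-O2 at 1.15 Å, and along the path H4-O2 and H7-C6 change together.

For the electronic structure of this point, by bond order is meant the Wiberg bond order in the IAO basis, by charge the IAO charge, at B3LYP-D3(BJ)/def2-SVP. Counted over each partner, partner A has given up 0.18 e of charge at the transition state, and partner B has taken up 0.18 e of charge at the transition state. The bond order of H7-C7 at the transition state, 0.48, is larger than that of O4-H4, 0.39. The bond order of H7-C6 at the transition state, 0.44, and that of H4-O2, 0.48, are about the same. The two carbon-oxygen bonds stand at a C7-O4 bond order of 1.35 at the transition state and a C6-O2 bond order of 1.27. Around H7, at the transition state, H7-C7 and H7-C6 are about equally far along, and around H4, at the transition state, H4-O2 and O4-H4 are about equally far along. Across the whole cycle, the four forming and breaking bonds have made 51% of their change in bond order on average at the transition state, with a synchronicity of 0.97 at the transition state. The blind forecast that the transition state would be central holds: the transition state is central.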